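Read as drawn, `Fc1cc(F)cc([C:3]([CH:5]=[C:4]=[O:7])=[O:2])c1.C[C:1]#[C:10]C>>C[c:1]1[o:2][c:3](-c2cc(F)cc(F)c2)[cH:5][c:4](=[O:7])[c:10]1C` sets a difluorophenyl ring directly on C3, the carbon that also carries the carbonyl oxygen O2. C3 is bonded to C5, which bears one hydrogen and is doubly bonded to the ketene carbon C4, and C4 carries O7. The alkyne partner has one methyl group on each of its triple-bond carbons, C1 and C10.

The step drawn here, read from left to right, is a [4+2] cycloaddition of an alpha-oxoketene with an alkyne to a 4H-pyran-4-one.

Two bonds form, O2-C1 and C4-C10. O2-C3 and C5-C4 each drop to a single bond, C3-C5 rises to a double bond, and the triple bond C1-C10 becomes a double bond.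

The forecaster reasoned that an alkyne should be a poorer partner than an alkene, with a stiffer pi system and substituents that had to bend. It thought that the acyl ketene would also have to adopt the s-cis arrangement, and it expected both demands to push the barrier up. The forecaster argued that two pi bonds would be traded for two sigma bonds. It expected further relief from losing the cumulene and further stabilisation from the pyranone ring. It concluded that the product should lie below the reactants in energy.

The first question for the calculation is the height of the saddle point. What follows is electronic energy at ωB97M-V/def2-TZVP on geometries from B3LYP-D3(BJ)/def2-SVP in the gas phase wherever nothing else is named, with each barrier counted from the separated molecules. The calculation finds for this step a barrier in electronic energy above the separated molecules at ωB97M-V/def2-TZVP//B3LYP-D3(BJ)/def2-SVP in the gas phase that comes to 20.1 kcal/mol. Concerning that height, the blind forecast of 24.0 kcal/mol for the barrier in electronic energy above the separated molecules at ωB97M-V/def2-TZVP//B3LYP-D3(BJ)/def2-SVP in the gas phase came out 3.9 kcal/mol too high.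

The barrier in electronic energy above the separated molecules in the gas phase, always with the saddle point and the minima on both sides as optimised at B3LYP-D3(BJ)/def2-SVP, comes to 12.6 kcal/mol at B3LYP-D3(BJ)/def2-SVP, 17.7 kcal/mol at B3LYP/6-31G(d), 10.9 kcal/mol at B3LYP-D3(BJ)/6-31G(d), 17.6 kcal/mol at ωB97X-D/def2-SVP and 20.1 kcal/mol at ωB97M-V/def2-TZVP. To begin with, going from B3LYP-D3(BJ)/def2-SVP to B3LYP/6-31G(d)//B3LYP-D3(BJ)/def2-SVP, in electronic energy in the gas phase, raises the barrier, counted from the separated molecules, by 5.1 kcal/mol. In the opposite sense, going from B3LYP-D3(BJ)/def2-SVP to B3LYP-D3(BJ)/6-31G(d)//B3LYP-D3(BJ)/def2-SVP, in electronic energy in the gas phase, lowers the barrier, counted from the separated molecules, by 1.7 kcal/mol. Finally, going from B3LYP-D3(BJ)/def2-SVP to ωB97X-D/def2-SVP//B3LYP-D3(BJ)/def2-SVP, in electronic energy in the gas phase, raises the barrier, counted from the separated molecules, by 5.0 kcal/mol.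

What remains is where the step leads. The step ends with a reaction energy in electronic energy between the minima at the two ends of the path at B3LYP-D3(BJ)/def2-SVP in the gas phase that comes to -54.5 kcal/mol. It also carries a reaction energy in electronic energy between the minima at the two ends of the path at ωB97M-V/def2-TZVP//B3LYP-D3(BJ)/def2-SVP in the gas phase that comes to -50.3 kcal/mol. The calculation adds a reaction energy in electronic energy between the separate, relaxed molecules of the two sides at ωB97M-V/def2-TZVP//B3LYP-D3(BJ)/def2-SVP in the gas phase that comes to -55.6 kcal/mol. The blind forecast of -58.0 kcal/mol for the reaction energy in electronic energy between the separate, relaxed molecules of the two sides at ωB97M-V/def2-TZVP//B3LYP-D3(BJ)/def2-SVP in the gas phase came out 2.4 kcal/mol too low.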